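I begin with what the two paths share. Both start from the same pair of molecules, `O=[C:1]=[CH:9]F` and `FC(F)[CH:5]=[O:4]`. Both end in a four-membered lactone ring. I write out one of the two changes in full, `O=[C:1]=[CH:9]F.FC(F)[CH:5]=[O:4]>>O=[C:1]1[C@H:9](F)[C@@H:5](C(F)F)[O:4]1`, and read the bonds off it. C9-C5 forms. C1-O4 forms. C9-C1 drops to a single bond. C5-O4 drops to a single bond. I walk round the new ring to check this: C1 to C9, C9 to C5, C5 to O4, O4 back to C1. C1 keeps its outer oxygen, and that becomes the lactone carbonyl. C9 keeps its fluorine. C5 keeps its difluoromethyl group. That list goes for each path, and I commit to it.

So the fork lies elsewhere. It lies in the product's name. One path ends in the trans lactone, `O=[C:1]1[O:4][C@H:5](C(F)F)[C@H:9]1F`. The other ends in the cis lactone, `O=[C:1]1[O:4][C@@H:5](C(F)F)[C@H:9]1F`. I compare the two drawings atom by atom, and they differ at C5 alone.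

That leaves me with open questions. Do the two new bonds grow in balance, or does one of them run ahead? Does this differ between the paths? How high is each barrier? Can the two paths be told apart at all?

I take the bonds now. For this part, bond orders are Wiberg bond orders in the IAO basis and charges are IAO charges, at B3LYP-D3(BJ)/def2-SVP. I start with the trans lactone path and go to its transition state. Which of its two new bonds has come further? At the transition state of the trans lactone path, C9-C5 and C1-O4 are about equally far along. I turn to the cis lactone path and ask the same thing. At the transition state of the cis lactone path, C1-O4 and C9-C5 are about equally far along. And where along the reaction do these structures sit? The transition state is early in both paths.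

The heights come next. I want both on one scale, and barriers are counted from the separated molecules; unless something else is named they are given in electronic energy, in the gas phase, at ωB97M-V/def2-TZVP//B3LYP-D3(BJ)/def2-SVP. Side by side, the barrier in electronic energy above the separated molecules at ωB97M-V/def2-TZVP//B3LYP-D3(BJ)/def2-SVP in the gas phase on the trans lactone path, 11.3 kcal/mol, and that on the cis lactone path, 12.3 kcal/mol, are about the same. I want the gap stated directly. The barrier in electronic energy above the separated molecules at ωB97M-V/def2-TZVP//B3LYP-D3(BJ)/def2-SVP in the gas phase of the cis lactone path and that of the trans lactone path lie 0.9 kcal/mol apart, which counts as about the same. Can I name one path over the other? The trans lactone path and the cis lactone path lie too close to name a winner. I accept that and move on.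

What sets the two transition states apart, then? I check bond progress and the charges on the four reacting atoms. The two paths are about the same in the mean share of their change in bond order that the two forming bonds have made, the charge on C9, the charge on C1, the charge on C5, the charge on O4 and the synchronicity, all at the transition state.

The difference in the drawings still sits at C5, and the two products remain to be set side by side. The reaction energy in electronic energy between the separate, relaxed molecules of the two sides at ωB97M-V/def2-TZVP//B3LYP-D3(BJ)/def2-SVP in the gas phase on the cis lactone path, -47.5 kcal/mol, is higher than that on the trans lactone path, -48.6 kcal/mol.

One question is left. How does the barrier gap look with the energies taken from the method that supplied the geometries? The barrier in electronic energy above the separated molecules at B3LYP-D3(BJ)/def2-SVP in the gas phase on the cis lactone path, 8.2 kcal/mol, is higher than that on the trans lactone path, 7.1 kcal/mol.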